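`Cl[C:4](=[CH2:2])[CH:8]=[O:9].C1CO[CH:1]=[CH:6]C1>>Cl[C:4]1=[CH:8][O:9][C@@H:1]2OCCC[C@@H:6]2[CH2:2]1`

`F[C:4](=[CH2:2])[CH:8]=[O:9].C1CO[CH:1]=[CH:6]C1>>F[C:4]1=[CH:8][O:9][C@@H:1]2OCCC[C@@H:6]2[CH2:2]1`

As drawn, from left to right, either reaction is a hetero-Diels-Alder reaction of a heterodiene with an alkene.

One change separates the two structures: the group on C4 is chlorine in the chloro member and fluorine in the fluoro member. The rest of the drawing is the same in both, and the bond changes are the same too. The heterodiene in each is an acrolein with the halogen on an inner carbon: C2 is the terminal methylene, double-bonded to C4, and C4 is joined to the aldehyde carbon C8, which carries the carbonyl oxygen O9. The alkene is one and the same molecule, a six-membered ring of five carbons and one oxygen, with its double bond between C6 and C1; C1 is the carbon bonded to the ring oxygen.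

Two bonds form: C2-C6 and O9-C1. No bond is lost as drawn. C2-C4 drops to a single bond, C8-O9 drops to a single bond, C6-C1 drops to a single bond, and C4-C8 rises to a double bond. C4, the halogen's carbon, forms no new bond; it stands next to C2, an atom of the new bond C2-C6.

Each product is a fused bicycle: the new six-membered ring runs O9, C1, C6, C2, C4, C8 and shares C1 and C6 with the original ring. The halogen stays on C4, now one end of the ring double bond to C8, and C1 carries two oxygens.

A gap is called only where it is larger than 1.0 kcal/mol; the zero of both barriers is the separated molecules; one set of geometries, from the gas phase, serves both media; every barrier below is an electronic energy at B3LYP-D3(BJ)/def2-SVP.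

The chloro member's barrier stands at 14.4 kcal/mol and the fluoro member's at 18.2 kcal/mol in the gas phase; the gap is 3.8 kcal/mol, and the lower barrier is the chloro member's.

In a conductor-like polarizable continuum model of toluene the barrier is 13.1 kcal/mol for the chloro member and 17.1 kcal/mol for the fluoro member: the chloro member has the lower barrier, by 4.0 kcal/mol.

Going from the gas phase to the conductor-like model of toluene, the barrier of the chloro member moves by -1.3 kcal/mol, that of the fluoro member by -1.1 kcal/mol; the fluoro member's barrier less the chloro member's makes a gap of +3.8 kcal/mol before the change and of +4.0 kcal/mol after, a move of 0.2 kcal/mol.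

With 110 pairs of 138 reactions of this class counted, a gap moves by 0.2 kcal/mol in the median where a barrier moves by 0.5 kcal/mol (sizes alone), and by 0.6 kcal/mol or less in eight pairs of ten; the order that is called in the gas phase, in 65 pairs, stands in the conductor-like model of toluene in 63, is turned round in none and is too close to call in 2; this pair is one of those counted.

For a further pair of this class, what the gap is in the gas phase serves as the estimate in the conductor-like model of toluene, and eight of ten stay within 0.6 kcal/mol of that; a single barrier is another matter: its median move, 0.5 kcal/mol, is at least twice the gap's, 0.2 kcal/mol; these numbers leave aside how near the continuum model comes to the truth.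

For this pair the gap's move is 0.2 kcal/mol: within the 0.6 kcal/mol that covers eight cases of ten; the chloro member has the lower barrier in the gas phase and in the conductor-like model of toluene alike: the order holds.

How often such an estimate holds was counted on some computed cases of the class; for further cases it may hold less often.

Outside that comparison, on the same geometries, the more reliable ωB97M-V/def2-TZVP gives gas-phase barriers of 21.0 kcal/mol for the chloro member and 25.4 kcal/mol for the fluoro member.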